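As drawn in `Fc1ccccc1[C:9]#[N+:2][S-:5].CS[C:8]#[CH:3]>>CS[c:8]1[s:5][n:2][c:9](-c2ccccc2F)[cH:3]1`, C9 carries a phenyl ring whose fluorine stands on the ring carbon right next to the point of attachment, C8 carries a sulfur with a methyl group on it, and C3 carries a hydrogen. One molecule is a nitrile sulfide, a short chain in which C9 is triple-bonded to N2 and N2 is joined to S5, with a formal plus charge on N2 and a formal minus charge on S5. The other is a terminal alkyne, with C3 and C8 joined by its triple bond. The two ends of the chain each take one alkyne carbon: C9 bonds to C3 in the new bond C9-C3, and S5 bonds to C8 in the new bond S5-C8. No bond breaks outright in the drawing. C9-N2 and C3-C8, each drawn triple in the reactants, become bonds of the ring. The product has one new ring of five atoms, and it carries no formal charges.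

For this reaction's class there is a card (the numbers of one class's reactions, counted together), made from 39 reactions that we computed ourselves; as drawn, each is a 1,3-dipolar cycloaddition of a nitrile sulfide to an alkyne; all of them pair a nitrile sulfide with a terminal alkyne; for each the path counted is the one that bonds the substituted carbon of the alkyne to the sulfur end of the dipole. From member to member of the card the group on the nitrile sulfide's carbon and the group on the triple bond change; as drawn they differ in nothing else. The level is ωB97M-V/def2-TZVP//B3LYP-D3(BJ)/def2-SVP in the gas phase, the energies are electronic, and a barrier counts from the separated molecules. The barriers on the card centre on a median of 11.0 kcal/mol and, for eight of ten, stay between 9.1 kcal/mol and 11.8 kcal/mol. With each member left out in turn, the median of the others misses its barrier by 1.0 kcal/mol on the mean and comes within two kcal/mol for 90% of them. Left out in its turn, this reaction is given 11.1 kcal/mol. The calculation on this reaction itself puts the barrier at 10.2 kcal/mol. Among the card's barriers this one lies inside the span that holds eight of ten. At 0.9 kcal/mol too high, the estimate's miss is about as large as the card's mean error of 1.0 kcal/mol. At the saddle point, eight of ten of the card's reactions show C9-C3 at 2.22 Å to 2.34 Å; estimate 2.25 Å, calculation 2.27 Å; eight of ten of the card's reactions show S5-C8 at 2.74 Å to 3.02 Å; estimate 2.88 Å, calculation 2.81 Å.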